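`FC(F)(F)[C:1]#[N+:5][S-:8].C/[CH:7]=[N:3]/c1ccccc1`

A trifluoromethyl group sits on C1 and a methyl group on C7 in the reaction `FC(F)(F)[C:1]#[N+:5][S-:8].C/[CH:7]=[N:3]/c1ccccc1>>C[C@@H:7]1[C:1](C(F)(F)F)=[N:5][S:8][N:3]1c1ccccc1`. The step drawn here, read from left to right, is a 1,3-dipolar cycloaddition of a nitrile sulfide to an imine. This way round is one of two ways in which these two partners could add; calculation alone does not settle which way such partners take in an experiment. In the nitrile sulfide `FC(F)(F)[C:1]#[N+:5][S-:8]`, C1 is triply bonded to N5, N5 bears a formal positive charge, and S8, bonded to N5 alone, bears a formal negative charge. The imine `C/[CH:7]=[N:3]/c1ccccc1` has a double bond between C7 and N3; C7 also bears a hydrogen atom, and N3 bears a phenyl group. The product `C[C@@H:7]1[C:1](C(F)(F)F)=[N:5][S:8][N:3]1c1ccccc1` is a five-membered ring with the atom sequence C7, C1, N5, S8, N3, and it carries no formal charge. Two bonds form. C1-C7 is a new bond that joins the carbon atom of the nitrile sulfide to the carbon atom of the imine, and S8-N3 is a new bond that joins the sulfur atom to the imine nitrogen. No pair of atoms bonded on the left is parted on the right. C7-N3 drops to a single bond. C1-N5, triple in the nitrile sulfide, is drawn as a double bond in the product, and N5-S8 is drawn as a single bond. N3 ends with three single bonds, to C7, to S8 and to the phenyl group. C7 has four different substituents, and the product is drawn with one configuration at this stereocentre. Reaction energies are differences between the separate, relaxed molecules of the two sides; electronic energies in the gas phase are used throughout; both levels are run on one set of geometries, from B3LYP-D3(BJ)/def2-SVP. From B3LYP-D3(BJ)/def2-SVP to B3LYP-D3(BJ)/def2-TZVP this step's reaction energy goes from -35.8 kcal/mol to -32.8 kcal/mol; that is a shift of +3.0 kcal/mol. In this class, with 69 steps counted, the shift has a median of +5.1 kcal/mol, eight of ten from +3.6 kcal/mol to +6.6 kcal/mol; not among those counted, this step lies under that span. On a further step of the class, the class's rule gives its reaction energy at B3LYP-D3(BJ)/def2-TZVP as the one at B3LYP-D3(BJ)/def2-SVP plus 5.1 kcal/mol, with a margin of 1.5 kcal/mol (how far the span above reaches from its median); it is the shift's spread that the margin measures: how near either level comes to the true value is another matter. This step by the rule: -35.8 kcal/mol plus 5.1 kcal/mol comes to -30.7 kcal/mol; the calculation at B3LYP-D3(BJ)/def2-TZVP has -32.8 kcal/mol; 2.1 kcal/mol apart, outside the margin. With the geometries unchanged, a better level, ωB97M-V/def2-TZVP, gives this step a reaction energy of -45.4 kcal/mol.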